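Bonds to track in `[H]/N=[CH:1]/[CH2:8]/[N:4]=[CH:2]\C>>[H]/N=[CH:1]/[N+:4](=[CH:2]/C)[CH2-:8]`: C1-N4 forms, C8-C1 breaks. The steps of one class all share one pattern of changing bonds between the same elements; in this step a carbon-nitrogen bond forms and a carbon-carbon bond breaks; the members are steps that start from one molecule, taken from two public data sets and computed anew. The sorting looks at the changing bonds and at which of them share an atom, at nothing beyond in the molecule; the members hold up to 10 non-hydrogen atoms.

The reactant `[H]/N=[CH:1]/[CH2:8]/[N:4]=[CH:2]\C` is an open chain with two imine units and no formal charges. At the left end a nitrogen carrying one hydrogen is double-bonded to C1, and C1 bears one hydrogen of its own. C1 is singly bonded to C8, a methylene carbon with two hydrogens. C8 is singly bonded to N4, and N4 is double-bonded to C2. C2 carries one hydrogen and a methyl group. C8 is the link between the two imine units, and N4 has two non-hydrogen neighbours, C8 and C2. C1 and N4 are one atom apart, with C8 between them, so C1 shifts its single bond from one neighbour to the next along the chain. The product `[H]/N=[CH:1]/[N+:4]([CH2-:8])=[CH:2]/C` has N4 at a branch point: it bears C1, C8 and C2 and a formal positive charge. C8 is now a methylene end, bonded to N4 alone, with a formal negative charge.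

Geometries from B3LYP-D3(BJ)/def2-SVP; on them electronic energies in the gas phase, barriers from the minimum at the reactant end of the path. At M06-2X/def2-TZVP this step's barrier is 60.3 kcal/mol, at ωB97M-V/def2-TZVP 63.8 kcal/mol: a move by +3.5 kcal/mol. The 297 steps of its class computed alike show -0.6 kcal/mol in the median for that change, eight of ten between -1.4 kcal/mol and +2.3 kcal/mol: this step lies over the upper end of that span. Here the allowance outweighs the class's median move, -0.6 kcal/mol; take the barrier at M06-2X/def2-TZVP of a next step computed alike and add the median of its class; the barrier at ωB97M-V/def2-TZVP should lie within 2.9 kcal/mol of that: in the class itself that held for eight of ten or more of the steps. This step's own barriers, 60.3 kcal/mol at M06-2X/def2-TZVP and 63.8 kcal/mol at ωB97M-V/def2-TZVP, differ by 3.5 kcal/mol; once the median is added the distance is 4.1 kcal/mol (the sum: 59.7 kcal/mol): outside the allowance; for this one step adding the median widens the miss. The 297 steps counted include this step.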